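Student: How does one water molecule carry a proton from nitrogen to oxygen here?

Tutor: Where between the two ends of the path does the transition state lie, and what does it cost to reach it? Start with the drawn structures: `COc1cc[c:8](=[O:3])[nH:7]c1.[OH2:9]>>COc1cc[c:8]([OH:3])[n:7]c1.[OH2:9]`

The step drawn here, read from left to right, is a tautomerisation by a 1,3-proton shift over one relay molecule.

Partner A is `COc1cc[c:8](=[O:3])[nH:7]c1`, which bears H7, O3, N7 and C8, and partner B is `[OH2:9]`, which bears H9 and O9. Partner A has a ring of six atoms that bears a methoxy group. In that ring, N7 carries H7, and its neighbour C8 carries O3 through a double bond. Partner B has to hand H9 to O3 and take H7 from N7. Two bonds form, H7-O9 and O3-H9, and two break, H7-N7 and O9-H9. C8-O3 drops to a single bond.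

How long are those four bonds at the transition state? The optimised saddle point has H7-O9 at 1.34 Å and O3-H9 at 1.09 Å and H7-N7 at 1.19 Å and O9-H9 at 1.41 Å at the transition state. For comparison, the two bonds that break start from H7-N7 at 1.02 Å at the reactant end of the path and O9-H9 at 0.99 Å. The two that form finish at H7-O9 at 0.99 Å at the product end of the path and O3-H9 at 0.99 Å.

How far has each bond come? Here the charges are IAO charges and the bond orders are of Wiberg's kind, in the IAO basis. Take the bonds around H9: O3-H9 stands at 71% of its change in bond order at the transition state, and O9-H9 stands at 69% of its change in bond order. Along the path O3-H9 and O9-H9 change together. Now the bonds around H7: H7-O9 stands at 42% of its change in bond order at the transition state, and H7-N7 stands at 40% of its change in bond order. Setting the two hydrogens side by side, at the transition state, H7-O9 is less advanced than O3-H9, and at the transition state, O9-H9 is further along than H7-N7. That brings us back to your position on the path: on average the four forming and breaking bonds stand at 55% of their change in bond order at the transition state, and this is a central transition state.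

Does the path pause at any intermediate? The path runs in one stage. Which partner gives up charge on the way? Partner A has given up 0.17 e of charge at the transition state, and partner B has taken up 0.17 e of charge at the transition state. Which atoms carry the motion across the saddle point? The transition state has a single imaginary frequency of 1005i cm-1, and of the stretching of the four forming and breaking bonds in the imaginary mode, H7-O9 makes up 48%.

Now the cost of the climb. The level here is B3LYP-D3(BJ)/ma-def2-SVP (with p functions on hydrogen) in a conductor-like polarizable continuum model of water and the kind of energy electronic energy, save where another is named; a barrier is measured from the complex of the two partners; the geometries were optimised in that medium too. The calculation gives a barrier above the complex of the two partners, in electronic energy at B3LYP-D3(BJ)/ma-def2-SVP (with p functions on hydrogen) in a conductor-like polarizable continuum model of water that comes to 14.8 kcal/mol. Where does the step end? The computed path closes with a 4.4 kcal/mol reaction energy between the minima at the two ends of the path, in electronic energy at B3LYP-D3(BJ)/ma-def2-SVP (with p functions on hydrogen) in a conductor-like polarizable continuum model of water.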